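For the step `Cc1cccc[c:4]1[O:8]/[C:5](C)=[N:1]/C>>Cc1cccc[c:4]1[N:1](C)[C:5](C)=[O:8]`, how far has the reaction come at its saddle point, how does that go with the reaction energy, and does this step go with its class?

C4-N1 has to form and C4-O8 has to break. The step drawn here, read from left to right, is a Chapman rearrangement. The reactant is `C/N=C(\C)Oc1ccccc1C`, an imidate, and the product is `CC(=O)N(C)c1ccccc1C`, a tertiary amide. Both are neutral, and neither carries a formal charge on any atom. They are isomers: no atom is gained or lost, and no hydrogen moves.

The reacting atoms are C4, O8, C5 and N1. The benzene ring has six carbons. Of these, C4 carries O8 in the reactant. One ring neighbour of C4 bears a methyl group, the other bears hydrogen, and the remaining ring positions are unsubstituted. O8 links C4 to C5. C5 carries a methyl group and is double-bonded to N1, and N1 carries a methyl group of its own. Read outward from the ring, the chain of the reactant runs from C4 to O8, from O8 to C5 and from C5 to N1.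

In the step, the ring carbon C4 changes its partner from oxygen to nitrogen. One bond forms and one bond breaks: C4-N1 forms and C4-O8 breaks. O8-C5 rises to a double bond, and C5-N1 drops to a single bond. Read outward from the ring, the chain of the product runs from C4 to N1, from N1 to C5 and from C5 to O8. N1 now holds three carbons: C4, C5 and the carbon of its methyl group. C5 holds its methyl group, N1 and the doubly bonded O8, which has no other neighbour. The methyl group on the ring stays on its carbon, which now stands next to the nitrogen-bearing C4.

Counted from the minimum at the reactant end of the path, the energies are electronic, at B3LYP-D3(BJ)/def2-SVP in the gas phase; how far a bond has come is measured by the share made of its change in Wiberg bond order from end to end of the path. 41.5 kcal/mol up to the saddle point, -18.2 kcal/mol from end to end of the path. At the saddle point C4-N1 measures 1.86 Å (bond order 0.49) and C4-O8 measures 1.75 Å (bond order 0.54). On the mean the two forming and breaking bonds have come 47% of their way at the saddle point; the 111 steps of its class computed alike show a median of 46%, eight of ten between 45% and 47%: this step lies at the upper edge of that span, within a point of its end. Up to a reaction energy of -18.7 kcal/mol, their median, these steps make up the more downhill half, with saddle points at a median of 46%; the other half at 46%: within a point of each other: in this class the two halves do not part; this step is of the less downhill half. Beside two other classes computed alike, from the most downhill on, each with its median reaction energy and the median of how far the bonds have come at its saddle points: 78 steps of the kind a Diels-Alder reaction with an alkyne as the dienophile: -54.9 kcal/mol, 29%; this step's own class, 111 steps: -18.7 kcal/mol, 46%; 382 steps of the kind a cheletropic loss of carbon monoxide from a cyclic ketone to a diene: +28.9 kcal/mol, 58%. On a next step of this step's class allow for one point to either side of the class's median: eight of ten or more of its steps lie within that.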